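In `O=[C:1]=[CH:6]Cl.C1CO[CH:5]=[CH:3]C1>>O=[C:1]1[C@H:6](Cl)[C@H:3]2CCCO[C@@H:5]12`, C6 of the ketene carries a chlorine atom and a hydrogen and stands next to C1, which carries the carbonyl oxygen; in the alkene, C5 carries the ring oxygen and a hydrogen, while C3 carries a ring methylene group and a hydrogen. The step drawn here, read from left to right, is a [2+2] cycloaddition of a ketene with an alkene to a cyclobutanone.

The ketene `O=[C:1]=[CH:6]Cl` has double bonds on both sides of C1, one to oxygen and one to C6, and C1 bears no hydrogen. The alkene `C1CO[CH:5]=[CH:3]C1` is a six-membered ring of five carbons and one oxygen. Its only carbon-carbon double bond lies between C5 and C3, and three methylene groups complete the ring from C3 round to the oxygen.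

Two bonds form between the partners. C6-C3 forms and joins the chlorine-bearing carbon of the ketene to the alkene carbon that carries the methylene group. C1-C5 forms and joins the carbonyl carbon to the alkene carbon that carries the ring oxygen. C6-C1 drops to a single bond, and C5-C3 drops to a single bond.

The product `O=[C:1]1[C@H:6](Cl)[C@H:3]2CCCO[C@@H:5]12` holds a new four-membered ring of C1, C6, C3 and C5, which shares the bond between C3 and C5 with the six-membered ring, now saturated. C1 is a ring ketone carbon bonded to C6 and C5, C6 bears the chlorine and one hydrogen, and C3 and C5 each keep one hydrogen. The structure is drawn with a defined configuration at C6, C3 and C5.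

Barriers from the separated molecules, in electronic energy, in the gas phase, on geometries optimised at B3LYP-D3(BJ)/def2-SVP. This step's barrier is 23.5 kcal/mol at M06-2X/def2-TZVP and 23.4 kcal/mol at ωB97M-V/def2-TZVP: it moves by -0.1 kcal/mol. Among the 87 steps of its class computed alike the median move is +0.1 kcal/mol; between -0.5 kcal/mol and +0.5 kcal/mol lie eight of ten: this step lies inside that span. The class's median move, +0.1 kcal/mol, is small: what counts on a next step of this class computed alike is the allowance: the barrier at M06-2X/def2-TZVP with the median added came within 0.6 kcal/mol of the barrier at ωB97M-V/def2-TZVP in eight of ten or more of these steps. On this step itself 23.5 kcal/mol with the median added gives 23.6 kcal/mol, 0.2 kcal/mol from the 23.4 kcal/mol at ωB97M-V/def2-TZVP: within that allowance; without the median added the miss is 0.1 kcal/mol; this step is one of the 87 steps counted.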